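Which bonds change in the step `[CH:7]#[N+:2][S-:9].N#CC/[N:1]=[CH:4]/c1ccccc1>>N#CC[N:1]1[S:9][N:2]=[CH:7][C@@H:4]1c1ccccc1`, and what sits at its reacting atoms? In `[CH:7]#[N+:2][S-:9]`, C7 bears one hydrogen and is joined by a triple bond to N2, which carries a formal positive charge, while S9 at the other end carries a formal negative charge. In `N#CC/[N:1]=[CH:4]/c1ccccc1`, C4 bears a phenyl group and one hydrogen, N1 bears a cyanomethyl group, and C4-N1 is a double bond with these two groups drawn trans across it. The step drawn here, read from left to right, is a 1,3-dipolar cycloaddition of a nitrile sulfide to an imine. This way round is one of two ways in which these two partners could add; calculation alone does not settle which way such partners take in an experiment. On the product side stands one molecule, `N#CC[N:1]1[S:9][N:2]=[CH:7][C@@H:4]1c1ccccc1`, a five-membered ring of one sulfur, two nitrogen and two carbon atoms. Two bonds form and none breaks outright. The new bonds are C7-C4 and S9-N1: the carbon end of the first molecule joins the imine carbon, and its sulfur end joins the imine nitrogen. C4-N1 drops to a single bond. C7-N2 is drawn triple on the reactant side and double on the product side. The formal charges at N2 and S9 are gone in the product. C4 is a stereocentre in the product, drawn as one of its two mirror forms. Both reaction energies are differences between the separate, relaxed molecules of the two sides, product side less reactant side; energies, geometries and harmonic frequencies alike come from B3LYP-D3(BJ)/def2-SVP, gas phase; in this class two molecules become one; free energies are for ideal gases at 298.15 K, each species at 1 atm. A correction of +15.9 kcal/mol leads from this step's reaction energy of -24.6 kcal/mol in electronic energy to -8.7 kcal/mol in free energy. +13.2 kcal/mol is the entropy term by itself: two freely moving molecules have become one, which trades translation and rotation for vibration; zero-point energy and thermal enthalpy make up the other +2.7 kcal/mol of the correction. Over all 22,021 computed steps in which two molecules become one, whatever their class, none larger than 28 non-hydrogen atoms, the correction has a median of +18.1 kcal/mol, and four in five lie between +16.1 kcal/mol and +19.7 kcal/mol; for a similar step of a class not counted here: add 18.1 kcal/mol to its electronic reaction energy; margin 2.0 kcal/mol. That margin comes from the classes counted, most of them cycloadditions, and does not hold for every class: many steps that join two molecules add only about 15 kcal/mol. Counting this class alone, 69 steps give a median correction of +17.5 kcal/mol, four in five between +15.9 kcal/mol and +18.8 kcal/mol; the step told here stands at the lower end of that range. With the class known, add 17.5 kcal/mol to a further step's electronic reaction energy to get the one in free energy, with a margin of 1.6 kcal/mol (how far that range reaches from its median); neither margin says how accurate a reaction energy is at this level: each measures the spread of the correction. On this step, by the count of molecules alone, -24.6 kcal/mol plus 18.1 kcal/mol gives -6.5 kcal/mol, 2.2 kcal/mol from the computed -8.7 kcal/mol: outside the count's margin of 2.0 kcal/mol. With the class known, -24.6 kcal/mol plus 17.5 kcal/mol comes to -7.1 kcal/mol, which leaves 1.6 kcal/mol to the computed -8.7 kcal/mol, inside the class's margin of 1.6 kcal/mol; of the two the class's rule lands nearer. B3LYP-D3(BJ)/def2-SVP puts this step's electronic reaction energy too high: on the same geometries ωB97M-V/def2-TZVP gives -33.4 kcal/mol.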